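`C[C:9](N)=[C:2](C)C.C[C:5](=O)[NH2:4]`

Let me start with the drawing and go atom by atom. C9 carries an amino group and a methyl group. Its partner in the double bond, C2, carries two methyl groups. In the second molecule C5 is a carbonyl carbon with a methyl group on it. N4 is joined to C5 and has two hydrogens, so that molecule is an amide. Good, the cast is fixed.

Here is the reaction as drawn: `C[C:9](N)=[C:2](C)C.C[C:5](=O)[NH2:4]>>C[C:5](=O)[C@@:9](C)(N)[C:2](C)(C)[NH2:4]`

I take the bond list from it. C5-C9 forms. N4-C2 forms. C5-N4 breaks. C9-C2 drops to a single bond. So N4 leaves C5 and ends up on C2, while C5 keeps its oxygen and its methyl group and ends up on C9. N4 keeps both hydrogens. The amino group stays on C9. In the drawn product C9 has four neighbours: methyl, nitrogen, C2 and C5. C2 has four too: two methyl groups, N4 and C9. Four atoms take part in the changes: C5, N4, C2 and C9. That much I can read without any help.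

What should such a step cost, and how should it run? The forecaster pictured a neutral group transfer across the double bond, through a cycle of those four atoms. The forecaster reasoned that such four-centre transfers between neutral partners should be costly. The forecaster argued that C9 would be the wrong end of the double bond for attack, since the push of the amino nitrogen would run toward C2. The forecaster expected the amide bond to be the main expense. The forecaster concluded that this climb would be dearer than usual.

On the sequence, C5 should behave as a carbonyl carbon under attack and turn tetrahedral-like. The forecaster expected the new bonds to build up first. The forecaster reasoned that C5-N4 would lengthen only once N4 was partly bonded to C2. The transition state should then sit late, with the old amide bond still largely intact. The forecaster pictured two stages along the path, with a hidden tetrahedral-like intermediate before the amide bond finally broke.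

Now I walk the path from the reactant end. I need my conventions in place for that. Energies are given in electronic energy at B3LYP-D3(BJ)/def2-SVP in the gas phase, unless something else is named, and a barrier is counted from the complex of the two partners. The charges are IAO charges and the bond orders are of Wiberg's kind, in the IAO basis.

I watch three bonds: C5-C9, N4-C2 and C5-N4. How do they stand on the way up? At 23% of the stretch of the path in which the bonds change the electronic energy at B3LYP-D3(BJ)/def2-SVP in the gas phase is 51.1 kcal/mol above the complex of the two partners, with C5-C9 at 2.14 Å (bond order 0.22), N4-C2 at 2.25 Å (0.09), C5-N4 at 1.48 Å (0.94).

One question at a time. Where does the top of the climb lie? The transition state comes at 38% of the stretch of the path in which the bonds change. The blind forecast that the transition state would be late does not hold: judged by how far the bond changes have come, the transition state is central.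

Next I want the height of that top. The calculation places it at a barrier of 60.3 kcal/mol in electronic energy above the complex of the two partners at B3LYP-D3(BJ)/def2-SVP in the gas phase. A second level gives a barrier of 60.9 kcal/mol in electronic energy above the complex of the two partners at ωB97M-V/def2-TZVP//B3LYP-D3(BJ)/def2-SVP in the gas phase. As to the height, the blind forecast of 48.0 kcal/mol for the barrier in electronic energy above the complex of the two partners at B3LYP-D3(BJ)/def2-SVP in the gas phase came out 12.3 kcal/mol too low.

Now the order of events. Do the bonds change together or one after the other? I take them one at a time. C5-C9 reaches half of its change at 36% of the stretch of the path in which the bonds change. N4-C2 reaches half of its change at 44% of that stretch. C5-N4 reaches half of its change at 63% of that stretch. Along the path C5-N4 lags behind C5-C9. Concerning the sequence, the blind forecast that N4-C2 would change before C5-N4 along the path has the numbers leaning in its favour: they put N4-C2 ahead, though not by enough on every measure for a firm call.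

I want one more look at the top, bond by bond. C5-C9 is further along than C5-N4 at the transition state, and N4-C2 and C5-N4 are about equally far along at the transition state. The blind forecast that the path would run in two stages does not hold: along the path the bonds change in one stage.

I move on to the far side of the stretch. The bond to check there is C5-N4. What is left of it? At 99% of the stretch of the path in which the bonds change the electronic energy at B3LYP-D3(BJ)/def2-SVP in the gas phase is 18.3 kcal/mol above the complex of the two partners, with C5-C9 at 1.58 Å (bond order 0.90), N4-C2 at 1.48 Å (0.97), C5-N4 at 2.20 Å (0.14).

At 99% of that stretch the path is not yet at its end: the energy there lies 9.3 kcal/mol above the minimum at the product end of the path. The step has a reaction energy of 9.0 kcal/mol in electronic energy between the minima at the two ends of the path at B3LYP-D3(BJ)/def2-SVP in the gas phase.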